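In `CC(=O)[C:9]#[N+:3][N-:7]C.FC(F)(F)[C:8]#[CH:5]>>CC(=O)[c:9]1[n:3][n:7](C)[cH:5][c:8]1C(F)(F)F` the bonds to watch are C9-C8 and N7-C5, which have to be made, and C9-N3 and C8-C5, which stay joined and end with a reduced bond order.

The step drawn here, read from left to right, is a 1,3-dipolar cycloaddition of a nitrile imine to an alkyne.

As a synthetic chemist, I start from the two molecules as drawn. On the left stands `C[N-:7][N+:3]#[C:9]C(C)=O`, the nitrile imine, with C9, N3 and N7 as its reacting chain. C9 is triply bonded to N3, which carries the formal plus charge, and N7 carries the formal minus charge. An acetyl group sits on C9, joined through its carbonyl carbon, and a methyl group sits on N7. N3 in the middle of the chain has no substituent at all.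

The partner is `[CH:5]#[C:8]C(F)(F)F`, a small alkyne. C8 and C5 are joined by the triple bond, C8 bears the trifluoromethyl group, and C5 bears a hydrogen.

Now match up the ends. The new bond C9-C8 joins the carbon with the acetyl group to the carbon with the trifluoromethyl group. The new bond N7-C5 joins the nitrogen with the methyl group to the carbon with the hydrogen. N3 takes on no new partner and stays between C9 and N7.

The product is `CC(=O)[c:9]1[n:3][n:7](C)[cH:5][c:8]1C(F)(F)F`, a pyrazole: a five-membered ring with two adjacent nitrogens. Going round it, the reacting atoms come in the order C9, N3, N7, C5, C8, and back to C9. Each keeps the group it came with: acetyl on C9, methyl on N7, hydrogen on C5, trifluoromethyl on C8. The acetyl and trifluoromethyl groups therefore end up on neighbouring ring carbons.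

C9-N3 and C8-C5 are both drawn as triple bonds on the left, and both are ring bonds on the right. The formal plus and minus charges of the left-hand drawing are gone from the product as drawn. Every atom of both partners reappears in the product.

A bond's progress is the share made of its change in Wiberg bond order from end to end of the path; the energies, electronic, in the gas phase, at B3LYP-D3(BJ)/def2-SVP, count from the complex of the two partners. 9.1 kcal/mol up to the saddle point, -107.7 kcal/mol from end to end of the path. The saddle point in numbers: C9-C8 2.42 Å (bond order 0.19) and N7-C5 2.32 Å (bond order 0.21). There the two forming bonds have come 15% of their way on the mean; in its class, 149 steps computed alike, the median is 15% and eight of ten lie between 13% and 17%: this step lies inside that span. Halved at the median of their reaction energies, -107.9 kcal/mol, these steps show a median of 14% at the saddle points of the more downhill half and of 16% in the other half: in this class the two halves do not part clearly; this step is of the less downhill half. Three classes, computed alike and ordered by their median reaction energies, each with that median and, behind it, the median of how far the bonds have come at its saddle points: this step's own class, 149 steps: -107.9 kcal/mol, 15%; 120 steps of the kind a propargyl Claisen-type [3,3]-sigmatropic rearrangement to an allene: -24.9 kcal/mol, 38%; 42 steps of the kind a Chugaev elimination: +2.6 kcal/mol, 45%.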